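Take the structures as drawn, `C[c:4]1[cH:3][cH:1]c(=O)o[cH:5]1.CO[C:8]#[C:9]C>>CO[C:8]1=[C:9](C)[C@H:1]2C(=O)O[C@@H:5]1[C:4](C)=[CH:3]2`, and look at what sits on and next to the reacting atoms. What do you find on the ring partner? C4 carries a methyl group, while C1, C3 and C5 each carry a hydrogen. C1 stands next to the carbonyl carbon, and C5 is bonded directly to the ring oxygen, so the ester group of the ring lies between them. The other way round the ring, C3 and C4 link C1 to C5. Count the ring and you get six atoms: five carbons and one oxygen. Written with localised bonds, it holds two carbon-carbon double bonds, C1-C3 and C4-C5, with the single bond C3-C4 between them.

And the other partner? C9 and C8 are joined by a triple bond. C8 bears a methoxy group through its oxygen, and C9 bears a methyl group.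

Which atoms meet? Two new bonds form, C1-C9 and C5-C8. So the alkyne carbon with the methyl group joins the ring carbon beside the carbonyl, and the alkyne carbon with the methoxy group joins the ring carbon beside the ring oxygen.

What do you get? In the product, C1 and C5 each have four single bonds, one of them to hydrogen, and three bridges of two atoms each link them. One bridge is the ester group, which keeps all its bonds. The second is C3-C4, with the methyl group on C4. The third is C9-C8, with its methyl and methoxy groups.

No structure was relaxed in a solvent: each number there rests on single points at the gas-phase geometries and is set against the gas phase; energies are electronic, at B3LYP-D3(BJ)/def2-SVP, the barrier counted from the complex of the two partners; 0.5 kcal/mol or less counts as about the same. The calculation gives this step a barrier of 24.6 kcal/mol in the gas phase. With the conductor-like model, acetonitrile lowers the barrier by 0.2 kcal/mol; toluene lowers it by 0.1 kcal/mol: both count as about the same as in the gas phase. With SMD, acetonitrile lowers the barrier by 0.1 kcal/mol; toluene lowers it by 0.2 kcal/mol: both count as about the same as in the gas phase. For each solvent the two continuum models, the conductor-like one and SMD, give barriers within 0.5 kcal/mol of each other. Charges are IAO charges. The labelled atoms are the ring carbons C1, C3, C4 and C5 and the alkyne carbons C8 and C9: C1-C9 and C5-C8 form, C3-C4 rises to a double bond, C1-C3 and C4-C5 drop to a single bond, and the triple bond C9-C8 becomes a double bond. The labelled atoms bear about as much charge, whatever its sign, at the transition state as at the reactant end of the path. Take 100 steps computed alike whose labelled atoms bear about as much charge, signs aside, at the transition state: acetonitrile in the conductor-like model lowers the barrier in 47 of them, leaves it about the same in 35 and raises it in 18; this step is among the 35 with about the same barrier; in SMD acetonitrile leaves this step's barrier about the same.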